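`O=C[C@@]1(CO)[NH:7][CH2:6]1`

N7-H6 forms and C6-H6 breaks in this reaction as drawn: `O=C[C@@]1(CO)[NH:7][CH2:6]1>>O=C[C@@]1(CO)[NH2+:7][CH-:6]1`. This step is classed by the bonds that change in it: a hydrogen-nitrogen bond forms and a carbon-hydrogen bond breaks; the other members are steps that start from one molecule, taken from two public data sets and computed anew, that share this pattern. Of a structure only the changing bonds, and which of them have an atom in common, decide on membership; 9 non-hydrogen atoms is the largest member's size. The reactant is an aziridine, a three-membered ring of one nitrogen and two carbons. N7 is the ring nitrogen; it carries one hydrogen and is bonded to C6 and to the other ring carbon. C6 is the ring methylene carbon, with two hydrogens, and H6 is one of this pair. The other ring carbon carries no hydrogen: it bears an aldehyde group and a hydroxymethyl group, and it is the stereocentre of the molecule. Neither group stands on N7 or C6. The two reacting atoms are direct neighbours in the ring, and H6 passes from one to the other. In the product N7 bears two hydrogens and a formal positive charge, while C6 bears one hydrogen and a formal negative charge. These two opposite charges sit on adjacent ring atoms, and the molecule as a whole is neutral. Gas phase, electronic energies, barriers from the minimum at the reactant end of the path; the geometries come from B3LYP-D3(BJ)/def2-SVP. At B3LYP/def2-SVP this step's barrier is 64.4 kcal/mol, at B3LYP-D3(BJ)/def2-SVP 64.0 kcal/mol: a move by -0.4 kcal/mol. That move has a median of -0.2 kcal/mol in its class (223 steps computed alike) and runs from -0.6 kcal/mol to +0.2 kcal/mol in eight of ten: this step lies inside that span. In the median the class hardly moves, by -0.2 kcal/mol: what matters is the allowance; for a next step of this class computed alike, add the class's median to its barrier at B3LYP/def2-SVP and allow 0.4 kcal/mol either way for the barrier at B3LYP-D3(BJ)/def2-SVP: it held in eight of ten or more of these steps. Two distances for this step: 0.4 kcal/mol between its barriers at B3LYP/def2-SVP and at B3LYP-D3(BJ)/def2-SVP as they stand, 0.2 kcal/mol once the median is added (64.2 kcal/mol): the latter is within the allowance. This step is itself among the 223 steps counted.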